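Notes to self on this one, reading the drawing of `CC(=O)[N-:6][N+:2](C)=[CH2:9].C1CC1[CH:5]=[CH2:8]>>CC(=O)[N:6]1[N:2](C)[CH2:9][C@@H:5](C2CC2)[CH2:8]1` atom by atom. In the first reactant, N6 carries an acetyl group and a formal minus charge; its neighbour N2 carries a methyl group and a formal plus charge, and N2 is double-bonded to C9, a methylene end with two hydrogens and no other group. In the second reactant, C5 carries a cyclopropyl group and one hydrogen, and it is double-bonded to C8, another methylene end. As drawn, from left to right, this step is a 1,3-dipolar cycloaddition of an azomethine imine to an alkene.

Now the bookkeeping of bonds. Going left to right, two bonds form: C9-C5 and N6-C8. Each new bond joins one end of the first reactant to one end of the alkene. The pairing can be read straight from the labels in the product: the methylene carbon C9 is bonded to C5, the carbon with the cyclopropyl group, and N6, the nitrogen with the acetyl group, is bonded to C8, the methylene end of the alkene. C9-N2 drops to a single bond. C5-C8 drops to a single bond. No bond breaks outright. The nitrogen-nitrogen bond stays in place, and so do the acetyl group on N6, the methyl group on N2 and the cyclopropyl group on C5.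

Walk round the product: N6, N2, C9, C5, C8, and back to N6. That makes a five-membered ring of two nitrogens and three carbons. The formal charges of N6 and N2 are gone in the drawn product. Each ring nitrogen keeps its group, so the two substituted nitrogens stand side by side. C5 now has four different neighbours, the cyclopropyl group, a hydrogen, C9 and C8, and it is drawn as a stereocentre. C9 lies between N2 and C5; C8 lies between N6 and C5. The path here runs through the exo transition state.

Energies are electronic, at B3LYP-D3(BJ)/def2-SVP in the gas phase, counted from the complex of the two partners; how far a bond has come means the share made of its change in Wiberg bond order between the path's two ends. The step has a barrier of 14.6 kcal/mol and a reaction energy of -34.4 kcal/mol. At the saddle point C9-C5 measures 2.12 Å (bond order 0.42) and N6-C8 measures 2.32 Å (bond order 0.29). There the two forming bonds have come 36% of their way on the mean; in its class, 120 steps computed alike, the median is 31% and eight of ten lie between 27% and 34%: this step lies over the upper end of that span. Up to a reaction energy of -37.5 kcal/mol, their median, these steps make up the more downhill half, with saddle points at a median of 31%; the other half at 32%: within a point of each other: in this class the two halves do not part; this step is of the less downhill half. Its class beside two others computed alike, in the order of their median reaction energies; each gives that median and the median of how far the bonds have come at the saddle points: this step's class, 120 steps: -37.5 kcal/mol, 31%; a [2+2] cycloaddition of a ketene with a carbonyl compound to a beta-lactone, 342 steps: -30.7 kcal/mol, 34%; a loss of carbon monoxide from a pyrrole-2,3-dione to an imidoylketene, 49 steps: +39.7 kcal/mol, 75%. On a next step of this step's class allow for 4 points to either side of the class's median: eight of ten or more of its steps lie within that. At the more reliable ωB97M-V/def2-TZVP the median reaction energy for the loss of carbon monoxide from a pyrrole-2,3-dione to an imidoylketene would be about +31 kcal/mol in place of +39.7 kcal/mol.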